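Start with what the drawings alone can vouch for. In `[CH:9]#[N+:1][NH-:8]` the carbon C9 carries one hydrogen and is drawn with a triple bond to N1, which bears the positive formal charge; N8, at the other end, carries one hydrogen and the negative formal charge. In `COC(=O)O[CH:7]=[CH2:3]` the alkene carbon C7 holds the oxygen of a methyl carbonate group, while C3 is a plain methylene end. The product `COC(=O)O[C@@H:7]1[CH:9]=[N:1][NH:8][CH2:3]1` is a ring of five atoms as drawn. To get there, C9-C7 forms and N8-C3 forms. C9-N1 drops to a double bond, and C7-C3 drops to a single bond. The carbonate group itself stays as drawn on both sides, attached to C7.

At the saddle point the reacting atoms form a ring of five atoms. That structure, like the minima on either side of it, was optimised at B3LYP-D3(BJ)/def2-SVP in the gas phase; every other level is a single point on those same structures.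

What has to be known before any height means anything? From where it is counted, and in which kind of energy. Here barriers are counted from the separated molecules; unless something else is named they are given in electronic energy, in the gas phase, at B3LYP-D3(BJ)/def2-SVP.

How high, then, is the climb at the geometry's own level? The calculation finds a 6.2 kcal/mol barrier in electronic energy above the separated molecules at B3LYP-D3(BJ)/def2-SVP in the gas phase. And where does the ring end up in energy? Its formation comes with a reaction energy in electronic energy between the separate, relaxed molecules of the two sides at B3LYP-D3(BJ)/def2-SVP in the gas phase that comes to -61.3 kcal/mol.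

What does the level without the dispersion term, with its own basis set, make of the same structures? It yields an 11.9 kcal/mol barrier in electronic energy above the separated molecules at B3LYP/6-31G(d)//B3LYP-D3(BJ)/def2-SVP in the gas phase. For the size of the difference, set against B3LYP-D3(BJ)/def2-SVP, B3LYP/6-31G(d)//B3LYP-D3(BJ)/def2-SVP raises the barrier, counted from the separated molecules, by 5.6 kcal/mol, both in electronic energy in the gas phase. The ring closure at this level has a reaction energy in electronic energy between the separate, relaxed molecules of the two sides at B3LYP/6-31G(d)//B3LYP-D3(BJ)/def2-SVP in the gas phase that comes to -58.7 kcal/mol.

One level remains. What does the triple-zeta basis set give? The single points return a 9.5 kcal/mol barrier in electronic energy above the separated molecules at B3LYP-D3(BJ)/def2-TZVP//B3LYP-D3(BJ)/def2-SVP in the gas phase, and for the ring closure a reaction energy in electronic energy between the separate, relaxed molecules of the two sides at B3LYP-D3(BJ)/def2-TZVP//B3LYP-D3(BJ)/def2-SVP in the gas phase that comes to -56.0 kcal/mol. As for the shift, set against B3LYP-D3(BJ)/def2-SVP, B3LYP-D3(BJ)/def2-TZVP//B3LYP-D3(BJ)/def2-SVP raises the barrier, counted from the separated molecules, by 3.3 kcal/mol, both in electronic energy in the gas phase. Outside that comparison, ωB97M-V/def2-TZVP, which benchmarks usually find more accurate, gives this step a reaction energy of -66.9 kcal/mol on the same geometries.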